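The methyl member is `C[C:5](C)=[CH2:3].C[C:6](=[O:10])[O:1][OH:7]>>C[C:5]1(C)[CH2:3][O:7]1.C[C:6]([OH:10])=[O:1]`, and the methoxy member is `CO[C:5](C)=[CH2:3].C[C:6](=[O:10])[O:1][OH:7]>>CO[C@@:5]1(C)[CH2:3][O:7]1.C[C:6]([OH:10])=[O:1]`.

Read from left to right, both reactions drawn here are of one class: each is an epoxidation of an alkene by a peracid (the Prilezhaev reaction).

The peracid is the same in both reactions: peracetic acid, in which C6 carries a methyl group, a double bond to O10 and a single bond to O1, while O1 is joined to O7, which bears H7. The alkene also shares one frame, a methylene carbon C3 double-bonded to C5, with a methyl group on C5. In both members O7 forms new bonds to C3 and to C5, the O7-O1 and O7-H7 bonds break, and H7-O10 forms. C3-C5 drops to a single bond, C6-O10 drops to a single bond, and O1-C6 rises to a double bond. The one group that differs stands on C5: the methyl member has a second methyl group there, the methoxy member a methoxy group, attached through its oxygen. C5 is itself an atom that gains a bond, and the changed group sits directly on it. The alkene becomes an epoxide, a three-membered ring of two carbons and one oxygen. In the methyl member's epoxide C5 bears two methyl groups, in the methoxy member's one methyl and one methoxy group. The peracid becomes acetic acid, with the former H7 now on O10.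

All barriers here are electronic energies in the gas phase; for either member a barrier is the height above the separated molecules; the energies at both levels rest on the geometries optimised at B3LYP-D3(BJ)/def2-SVP; at 1.0 kcal/mol or less a gap counts as too close to call.

At B3LYP-D3(BJ)/def2-SVP one finds a barrier of 10.9 kcal/mol for the methyl member and of 7.4 kcal/mol for the methoxy member; the methoxy member's is the lower by 3.5 kcal/mol.

At B3LYP-D3(BJ)/def2-TZVP, the methyl member has a barrier of 12.0 kcal/mol and the methoxy member one of 9.0 kcal/mol: the methoxy member has the lower one, by 3.0 kcal/mol.

The change from B3LYP-D3(BJ)/def2-SVP to B3LYP-D3(BJ)/def2-TZVP moves the methyl member's barrier by +1.1 kcal/mol and the methoxy member's by +1.6 kcal/mol; taken as the methoxy member's barrier less the methyl member's, the gap is -3.5 kcal/mol at B3LYP-D3(BJ)/def2-SVP and -3.0 kcal/mol at B3LYP-D3(BJ)/def2-TZVP, a move of 0.5 kcal/mol.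

Across 551 counted pairs of 404 reactions in this class, the same change of level moves a barrier by 1.8 kcal/mol in the median and a pair's gap by 0.5 kcal/mol, sizes without sign; eight of ten gaps move by 1.0 kcal/mol or less; among the 390 pairs with a called gap at B3LYP-D3(BJ)/def2-SVP the order is the same at B3LYP-D3(BJ)/def2-TZVP for 355, the other way round for none and too close to call for 35; this pair is among those counted.

For a further pair of this class, the gap at B3LYP-D3(BJ)/def2-SVP carries over to B3LYP-D3(BJ)/def2-TZVP as it is, within 1.0 kcal/mol in eight cases of ten; the barriers themselves move at least twice as far: 1.8 kcal/mol in the median against 0.5 kcal/mol; none of these numbers says how accurate either level is.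

With 0.5 kcal/mol, the move of this pair's gap lies within the 1.0 kcal/mol that eight of ten keep; the methoxy member has the lower barrier at B3LYP-D3(BJ)/def2-SVP and at B3LYP-D3(BJ)/def2-TZVP alike: the order holds.

How often such an estimate holds was counted on some computed cases of the class; for further cases it may hold less often.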